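In `COC[C:7](C(=O)OC)=[CH2:1]` the alkene carbon C7 carries two groups, a methyl ester and a methoxymethyl group, while its neighbour C1 is an unsubstituted methylene end. The other reactant, `[N-:3]=[N+:6]=[O:9]`, is a chain of three atoms: N3 with a formal negative charge at one terminus, N6 with a formal positive charge in the middle, and O9 at the other terminus. The product `COC[C@@:7]1(C(=O)OC)[O:9][N:6]=[N:3][CH2:1]1` contains a ring of five atoms in which O9 is attached to C7 and N3 to C1. Two bonds form, O9-C7 and N3-C1, and C7-C1 and N6-O9 each drop to a single bond. C7 ends up with four different neighbours and becomes a stereocentre. At the saddle point the reacting atoms form a ring of five atoms, and the ester carbonyl group is s-cis to the reacting C7-C1 double bond. How high does this saddle point lie, and above what? For the convention, energies are given in electronic energy at ωB97M-V/def2-TZVP//B3LYP-D3(BJ)/def2-SVP in the gas phase, unless something else is named, and a barrier is counted from the separated molecules. On that footing the cycloaddition has a barrier in electronic energy above the separated molecules at ωB97M-V/def2-TZVP//B3LYP-D3(BJ)/def2-SVP in the gas phase that comes to 28.2 kcal/mol. The two molecules also form a complex on the way to the saddle point, which offers a second starting point for the count. From there the same saddle point has a barrier in electronic energy above the complex of the two partners at ωB97M-V/def2-TZVP//B3LYP-D3(BJ)/def2-SVP in the gas phase that comes to 31.9 kcal/mol. How far apart do the two zeros lie at the level of the geometry itself? There, counted from the complex of the two partners the barrier in electronic energy at B3LYP-D3(BJ)/def2-SVP in the gas phase is 4.9 kcal/mol higher than counted from the separated molecules. Keep basis-set superposition in mind: with a double-zeta basis, partners that sit close use each other's basis functions, so the complex and the saddle point both come out a few kcal/mol too low relative to the separated molecules. What do other levels give for the unchanged geometries? Side by side, with the saddle point and the minima on both sides kept as optimised at B3LYP-D3(BJ)/def2-SVP, the barrier in electronic energy above the separated molecules in the gas phase comes to 22.4 kcal/mol at B3LYP-D3(BJ)/def2-SVP, 26.3 kcal/mol at B3LYP-D3(BJ)/def2-TZVP, 25.8 kcal/mol at M06-2X/6-31G(d), 27.6 kcal/mol at ωB97X-D/6-311+G(d,p) and 28.2 kcal/mol at ωB97M-V/def2-TZVP. Against the geometry's own level, in electronic energy in the gas phase, the change from B3LYP-D3(BJ)/def2-SVP to B3LYP-D3(BJ)/def2-TZVP//B3LYP-D3(BJ)/def2-SVP raises the barrier, counted from the separated molecules, by 4.0 kcal/mol. With another functional, in electronic energy in the gas phase, the change from B3LYP-D3(BJ)/def2-SVP to M06-2X/6-31G(d)//B3LYP-D3(BJ)/def2-SVP raises the barrier, counted from the separated molecules, by 3.5 kcal/mol. For the third of these levels, in electronic energy in the gas phase, the change from B3LYP-D3(BJ)/def2-SVP to ωB97X-D/6-311+G(d,p)//B3LYP-D3(BJ)/def2-SVP raises the barrier, counted from the separated molecules, by 5.3 kcal/mol. What does a continuum around the molecules do to the number? For toluene, going from the gas phase to a conductor-like polarizable continuum model of toluene at B3LYP-D3(BJ)/def2-SVP, in electronic energy, moves the barrier, counted from the separated molecules, by 0.4 kcal/mol, which counts as about the same. In the second description of that solvent, going from the gas phase to the SMD (solvation model based on density) continuum model of toluene at B3LYP-D3(BJ)/def2-SVP, in electronic energy, moves the barrier, counted from the separated molecules, by 0.8 kcal/mol, which counts as about the same. For acetonitrile, going from the gas phase to a conductor-like polarizable continuum model of acetonitrile at B3LYP-D3(BJ)/def2-SVP, in electronic energy, moves the barrier, counted from the separated molecules, by 0.6 kcal/mol, which counts as about the same. Finally, going from the gas phase to the SMD (solvation model based on density) continuum model of acetonitrile at B3LYP-D3(BJ)/def2-SVP, in electronic energy, lowers the barrier, counted from the separated molecules, by 1.3 kcal/mol.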